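What does a forecaster think on seeing `N(=C/c1[cH:1][cH:4][c:5](O)cc1)/NC(=O)c1c2c(n(-c3ccccc3)nc2C)nc(-c2ccc(Cl)cc2)c1.[CH3:7]>>O=C(c1cc(nc2n(-c3ccccc3)nc(c21)C)-c1ccc(cc1)Cl)N/N=C\C1=CC=[C:5](O)[C@@H:4]([CH:1]1)[CH3:7]`? The forecaster reasoned that the methyl radical would add at C4, the ring carbon next to the hydroxyl-bearing C5. As drawn, the step is an attack of a small carbon radical on a carbon of a six-membered aromatic ring. What changes in the drawing? C4-C7 forms as the one new bond, and C1-C4 and C4-C5 both drop to single bonds.

What would that cost the ring? The forecaster reasoned that the ring would give up its aromatic character. The forecaster thought that the new bond and the spread of the odd electron would repay this only in part, and it judged that the transition state should be moderately early. The forecaster expected spin on C1, on C5 and on the ring carbon opposite C4. It reasoned that the lone pair of the hydroxyl group on C5 would give modest stabilisation. The hydrazone side chain should offer little help, the forecaster reasoned, with its ring carbon carrying no spin. The large heterocyclic part was thought to lie too far away to play a direct role.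

How high should the barrier be, then? The forecaster judged that the electronic barrier should lie close to that of methyl addition to a plain benzene ring, perhaps a little below it. It reasoned that joining two separate species would add a free-energy cost from lost translational and rotational entropy. A small further contribution should come from zero-point energy. And the new bond? The forecaster expected the forming C4-C7 bond to be long at the saddle point.

Now to the calculation. Gas-phase free energy (Grimme's treatment of low modes, 298 K, 1 atm) is meant, measured from the isolated molecules. Both geometries and energies were produced by OrbMol v2 (a neural network potential).

How high is the barrier, then? The addition faces a 20.3 kcal/mol barrier. The blind forecast of 17.5 kcal/mol for the barrier proved 2.8 kcal/mol too low. Next comes a reaction energy that comes to -2.3 kcal/mol between the isolated, relaxed molecules of both sides. At this level the step is downhill, so the guess that the lost aromatic character would be repaid only in part did not hold. The path was followed from a single starting conformer.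

Turn now to the ring. The computation finds C1-C4 at 1.38 Å at the reactant end and C4-C5 at 1.39 Å at the reactant end of the path. Next stand C1-C4 at 1.41 Å at the transition state and C4-C5 at 1.41 Å in the transition structure. Then you meet C1-C4 at 1.50 Å at the path's end, C4-C5 at 1.50 Å at the product end of the path and C4-C7 at 1.55 Å at the product end.

And how far apart do C4 and C7 stand at the transition state? The computed structure has C4-C7 at 2.18 Å at the transition state. The forecast of 2.28 Å for C4-C7 turned out 0.10 Å too long. The potential approximates ωB97M-V/def2-TZVPD. A shift fitted to DFT on steps of this kind raised the energy of the separated reactants by four tenths of a kcal/mol.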